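The first thought on seeing `[CH:10]([C:8]([O:6][c:4]1[cH:3][c:1](N)c(/N=N/c2cc3CCC(Nc3cc2)=O)cc1C)(C)C)=[CH2:2]>>C1=C([C:4](=[O:6])[C@H:3]([C:1](=C1/N=N/c1ccc2NC(CCc2c1)=O)N)[CH2:2][CH:10]=[C:8](C)C)C` goes to the ring. In the reactant it is a benzene ring: C1 bears the amino group, C3 bears a hydrogen, and C4 bears O6, which links the ring to the tertiary carbon C8. C8 also carries two methyl groups and the vinyl group of C10 and C2. In the product C8-O6 has broken and C2-C3 has formed. O6-C4 becomes a double bond, C10-C8 becomes double, and C2-C10 turns into a single bond. In kind, the step is a Claisen rearrangement of an allyl aryl ether.

What should such a change cost? The forecaster reasoned that the transition state would give up much of the ring's benzene character. It expected that loss to make the step costly.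

What might bring the cost down? The forecaster reasoned that the two methyl groups on C8 should stabilise developing positive character there. It argued that they should also weaken the carbon-oxygen bond. The amino group on C1 was thought to donate electron density into C3. The forecaster thought that the azo group could accept charge from the ring, and that it should stabilise the developing dienone. The forecaster concluded that these features should lower the barrier.

And the two bonds at the saddle point? The forecaster reasoned that the tertiary centre should push C8-O6 out to a stretched length. It expected C2-C3 to be a little longer than C8-O6. It reasoned that the electron-rich ring and the easily broken ether bond should make the transition state early and loose with respect to bond formation.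

How high does the barrier lie, then? Both energies and geometries were taken from a neural network potential, OrbMol v2. The scale is gas-phase electronic energy, from the reactant-side minimum. For this step the calculation arrives at a barrier that comes to 31.1 kcal/mol. The blind forecast of 30.0 kcal/mol for the barrier was 1.1 kcal/mol too low. Between the two sides of the arrow stands a 0.2 kcal/mol reaction energy between the two end minima. The barrier is that of a single initial conformer.

What do the bonds look like at the transition state? The Wiberg bond orders were computed with GFN2-xTB. The saddle point has C2-C3 with a bond order of 0.31 at the transition state and C8-O6 with a bond order of 0.28. Around C3 the structure has C4-C3 with a bond order of 1.21 and C3-C1 with a bond order of 1.22. The bond to the oxygen shows O6-C4 with a bond order of 1.43. The chain of C8, C10 and C2 has C10-C8 with a bond order of 1.38 and C2-C10 with a bond order of 1.52.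

How long are the two drawn bonds? The carbon-oxygen bond appears in the reactant as C8-O6 at 1.45 Å in the path's first minimum. The computed saddle point shows a C8-O6 separation of 2.10 Å in the transition structure. The forecast of 2.40 Å for C8-O6 was 0.30 Å too long.

The new bond appears in the product as C2-C3 at 1.57 Å at the product end of the path. The saddle point shows C2-C3 of length 2.22 Å in the transition structure. The forecast of 2.50 Å for C2-C3 turned out 0.28 Å too long. The potential stands in for ωB97M-V in def2-TZVPD. To match DFT on similar steps, the energy of the saddle point was lowered by three tenths of a kcal/mol.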